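`O=[C:1]=[CH:7]F.FC(F)(F)[CH:5]=[O:4]>>O=[C:1]1[C@@H:7](F)[C@H:5](C(F)(F)F)[O:4]1`

`O=[C:1]=[CH:7]F.C[CH:5]=[O:4]>>C[C@@H:5]1[C@@H:7](F)[C:1](=O)[O:4]1`

Each of the two reactions drawn here, read from left to right, is a [2+2] cycloaddition of a ketene with a carbonyl compound to a beta-lactone.

The single change between the two structures is the group on the aldehyde carbon C5: a trifluoromethyl group in the trifluoromethyl member, a methyl group in the methyl member. Both members start from fluoroketene, whose central carbon C1 bears the terminal oxygen and is double-bonded to C7; C7 carries one fluorine and one hydrogen. The partner is an aldehyde, trifluoroacetaldehyde in the trifluoromethyl member and acetaldehyde in the methyl member; its carbonyl group consists of C5 and O4, and C5 also bears one hydrogen. In both reactions two bonds form, C7-C5 and C1-O4. No bond breaks: C7-C1 drops to a single bond, and C5-O4 drops to a single bond. The varied group stands directly on C5, an atom of the new C7-C5 bond, and its own atoms take no part in the bond changes as drawn. Each product is a four-membered ring of three carbons and one oxygen. Its ring runs through C1, C7, C5 and O4. In both products C1 remains a carbonyl carbon, C7 holds the fluorine, and C5 holds the varied group.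

The energies in both media rest on the geometries optimised in the gas phase; at 1.0 kcal/mol or less a gap counts as too close to call; the numbers compared are electronic energies at B3LYP-D3(BJ)/def2-SVP; either member's barrier starts from the separated molecules. The trifluoromethyl member's barrier stands at 7.3 kcal/mol and the methyl member's at 7.6 kcal/mol in the gas phase; at 0.3 kcal/mol apart the two are too close to call. For the trifluoromethyl member the barrier in a conductor-like polarizable continuum model of acetonitrile is 9.0 kcal/mol, for the methyl member it is 6.7 kcal/mol; the gap is 2.3 kcal/mol, and the lower barrier is the methyl member's. Going from the gas phase to the conductor-like model of acetonitrile, the barrier of the trifluoromethyl member moves by +1.7 kcal/mol, that of the methyl member by -0.9 kcal/mol; with its sign, as the methyl member's barrier less the trifluoromethyl member's, the gap reads +0.3 kcal/mol and then -2.3 kcal/mol: a move of 2.6 kcal/mol. For the 455 pairs counted in this class, which 355 reactions make up, the same change of medium moves a barrier by 0.9 kcal/mol in the median and a pair's gap by 0.7 kcal/mol, sizes without sign; eight of ten gaps move by 1.5 kcal/mol or less; the order that is called in the gas phase, in 332 pairs, stands in the conductor-like model of acetonitrile in 306, is turned round in 5 and is too close to call in 21; this pair is one of those counted. When a further pair of the class is taken up, the gap in the gas phase carries over to the conductor-like model of acetonitrile as it is, within 1.5 kcal/mol in eight cases of ten; against a gap's 0.7 kcal/mol, a barrier's own median move is 0.9 kcal/mol: more, but not twice as much; these numbers are on the change of medium alone, not on how true the continuum model is. Here the gap moves by 2.6 kcal/mol and so lies beyond the 1.5 kcal/mol that eight of ten keep; too close to call in the gas phase, the pair's order is called in the conductor-like model of acetonitrile: the methyl member has the lower barrier.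

How often such an estimate holds was counted on some computed cases of the class; for further cases it may hold less often.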